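`c1coc([N+:6]([CH-:5][CH:2]=[CH2:4])=[CH2:9])c1`

The reacting atoms sit on a short chain that hangs from a furan ring. N6 is bonded to a ring carbon next to the furan oxygen, and it bears the formal positive charge. N6 also carries a double bond to C9, a methylene end, and a single bond to C5. C5 bears the formal negative charge and one hydrogen, and its other neighbour is C2. C2 in turn holds a double bond to C4, another methylene end, so a vinyl group stands on C5. C9 and C4 are thus the two ends of a chain of five atoms running through N6, C5 and C2. On the left, C5 and C2 are joined by a single bond, and C9 and C4 share no bond.

The step as drawn is `c1coc([N+:6]([CH-:5][CH:2]=[CH2:4])=[CH2:9])c1>>c1coc([N:6]2[CH:5]=[CH:2][CH2:4][CH2:9]2)c1`. As drawn, from left to right, this step is a 1,5-electrocyclisation of a C-vinyl azomethine ylide.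

The right-hand side holds a new five-membered ring beside the furan, made up of one nitrogen and four carbons, and it carries no formal charge. C9-C4 is the new bond. C5-C2 rises to a double bond. C2-C4 drops to a single bond, and N6-C9 drops to a single bond as well. On the right, C5 and C2 each keep one hydrogen, and C4 and C9 each keep two. The furan ring stays on N6 as drawn.

For what comes next, the level is B3LYP-D3(BJ)/def2-SVP in the gas phase and the energies are given in electronic energy, unless something else is named; a barrier is counted from the minimum at the reactant end of the path. In the same way, bond orders are Wiberg bond orders in the IAO basis.

The bond to watch is C9-C4, between the two methylene ends. At 1% of the stretch of the path in which the bonds change the electronic energy at B3LYP-D3(BJ)/def2-SVP in the gas phase is 3.5 kcal/mol above the minimum at the reactant end of the path, with C9-C4 at 2.84 Å (bond order 0.24).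

Where does the transition state lie? The transition state lies at 32% of the stretch of the path in which the bonds change.

How high is the barrier at that saddle point? The calculation gives a barrier of 7.0 kcal/mol in electronic energy above the minimum at the reactant end of the path at B3LYP-D3(BJ)/def2-SVP in the gas phase. Beside it stands a barrier of 6.2 kcal/mol in electronic energy above the minimum at the reactant end of the path at ωB97M-V/def2-TZVP//B3LYP-D3(BJ)/def2-SVP in the gas phase.

How far has the bond change come at the transition state? Judged by how far the bond change has come at the transition state, 29% (under 40% early, over 60% late), the transition state is early; the per cent of the stretch says where it lies on the way, which is another measure. Along the path the bonds change in one stage.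

Where along the stretch does C9-C4 reach the midpoint of its change? C9-C4 is half changed at 48% of the stretch of the path in which the bonds change.

The next look goes to C9-C4 once more. At 49% of the stretch of the path in which the bonds change the electronic energy at B3LYP-D3(BJ)/def2-SVP in the gas phase is 4.5 kcal/mol above the minimum at the reactant end of the path, with C9-C4 at 2.33 Å (bond order 0.61). At 49% of that stretch the path is not yet at its end: the energy there lies 49.8 kcal/mol above the minimum at the product end of the path. The step has a -45.3 kcal/mol reaction energy in electronic energy between the minima at the two ends of the path at B3LYP-D3(BJ)/def2-SVP in the gas phase.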